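The bonds to be made in `[CH:5]#[N+:1][CH2-:4].NC(=O)[CH:9]=[CH2:8]>>NC(=O)[C@H:9]1[CH2:4][N:1]=[CH:5][CH2:8]1` are C5-C8 and C4-C9, and C8-C9 drops to a single bond. As drawn, from left to right, this step is a 1,3-dipolar cycloaddition of a nitrile ylide to an alkene. The nitrile ylide `[CH:5]#[N+:1][CH2-:4]` is a chain of three heavy atoms: C5 carries one hydrogen and a triple bond to N1, N1 carries the formal positive charge, and C4 is a methylene end with the formal negative charge. The alkene `[CH2:8]=[CH:9]C(N)=O` is acrylamide: C8 is its terminal methylene end, and C9 carries one hydrogen and the carboxamide group. The product `NC(=O)[C@@H:9]1[CH2:8][CH:5]=[N:1][CH2:4]1` is a neutral five-membered cyclic imine whose ring runs C9, C4, N1, C5, C8. In it, N1 has a double bond to C5, and the formal charges at N1 and C4 are gone. C4 and C8 are ring methylene groups, and C9 is a stereocentre, drawn in one configuration. Electronic energies in the gas phase are used throughout; one set of geometries, optimised at B3LYP-D3(BJ)/def2-SVP, serves both levels; by reaction energy is meant the difference between the separate, relaxed molecules of the two sides. At B3LYP/def2-SVP this step's reaction energy is -65.2 kcal/mol; at B3LYP-D3(BJ)/def2-SVP it is -70.6 kcal/mol, a shift of -5.4 kcal/mol. For this class (262 counted steps), the median shift is -7.4 kcal/mol and eight of ten fall between -9.0 kcal/mol and -6.1 kcal/mol; among those counted, this step lies over that span. With a further step of this class in hand, the reaction energy at B3LYP-D3(BJ)/def2-SVP is estimated as the one at B3LYP/def2-SVP less 7.4 kcal/mol, usually to within 1.6 kcal/mol, that span's farthest reach from its median; the margin tells how well the one level can stand in for the other in this class, not how accurate either is. For this step the rule yields -65.2 kcal/mol less 7.4 kcal/mol, that is -72.6 kcal/mol; at B3LYP-D3(BJ)/def2-SVP the calculation gives -70.6 kcal/mol, 2.0 kcal/mol away, outside the margin.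

How often such an estimate holds was counted on some computed cases of the class; for further cases it may hold less often.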